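`C=C[C:7](=[CH2:9])[CH2:5][CH2:2][NH2:1]`

In the starting amine, C2 carries the amino nitrogen N1, whose two hydrogens include H1, and C2 is tied through C5 to C7, a diene carbon that also bears a vinyl group and the methylene end C9: `C=C[C:7](=[CH2:9])[CH2:5][CH2:2][NH2:1]>>C=C[C:7]([CH3:9])=[CH2:5].[NH:1]=[CH2:2]`. Sorted by what happens to the bonds, this step stands with steps that start from one molecule, from two public data sets, recomputed alike, in which likewise a carbon-hydrogen bond forms, a carbon-carbon bond breaks, a hydrogen-nitrogen bond breaks, a carbon-carbon single bond becomes a double bond, a carbon-nitrogen single bond becomes a double bond and a carbon-carbon double bond becomes a single bond. Membership goes by the changing bonds and by which of them share an atom, not by what else the molecule bears; the largest member has 10 non-hydrogen atoms.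

The reactant `C=C[C:7](=[CH2:9])[CH2:5][CH2:2][NH2:1]` is a neutral primary amine with a two-carbon chain between the nitrogen and the diene. C2 and C5 are both methylene carbons, each bearing two hydrogens and nothing beyond the chain, and C7 bears no hydrogen at all. The step takes this one molecule apart into two. H1 passes from nitrogen to carbon: the N1-H1 bond breaks and the C9-H1 bond forms. The C5-C2 bond breaks as well, and this cuts the chain between the two methylene carbons. C2-N1 rises to a double bond, C5-C7 rises to a double bond, and C7-C9 drops to a single bond. At the saddle point the reacting atoms N1, H1, C9, C7, C5 and C2 form a ring of six atoms. One product is the imine `[CH2:2]=[NH:1]`, with one hydrogen on N1 and two on C2. The other is the diene `C=C[C:7](=[CH2:5])[CH3:9]`, in which C9 is now a methyl group on C7 and C5 is a methylene end.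

Gas phase, electronic energies, barriers from the minimum at the reactant end of the path; the geometries come from B3LYP-D3(BJ)/def2-SVP. This step's barrier reads 42.8 kcal/mol at B3LYP/def2-SVP and 42.0 kcal/mol at B3LYP-D3(BJ)/def2-SVP, a move by -0.8 kcal/mol. In its class, 62 steps computed alike, the same change comes to -0.8 kcal/mol in the median and to between -1.5 kcal/mol and -0.2 kcal/mol in eight of ten: this step lies inside that span. For a next step of this class computed alike, add the class's median to its barrier at B3LYP/def2-SVP and allow 0.7 kcal/mol either way for the barrier at B3LYP-D3(BJ)/def2-SVP: of the steps counted, eight of ten or more bear that out. Taken as it is, this step's barrier at B3LYP/def2-SVP misses the one at B3LYP-D3(BJ)/def2-SVP by 0.8 kcal/mol; adding the median gives 42.0 kcal/mol and leaves 0.0 kcal/mol: within the allowance. The 62 steps counted include this step.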